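In the drawing `C/[N:1]=[C:8](\C)[O:4][c:2]1ccccc1C(F)F>>C[N:1]([C:8](C)=[O:4])[c:2]1ccccc1C(F)F`, a methyl group sits on N1 and another methyl group sits on C8. C2 is a carbon of a benzene ring, and the ring carbon next to it bears a difluoromethyl group. As drawn, from left to right, this step is a Chapman rearrangement. On the left stands `C/[N:1]=[C:8](\C)[O:4][c:2]1ccccc1C(F)F`, an imidate: an open-chain unit joins nitrogen, carbon and oxygen, and the benzene ring hangs on its oxygen end. On the right stands `C[C:8](=[O:4])[N:1](C)[c:2]1ccccc1C(F)F`, a tertiary amide built from the same atoms, in which the benzene ring hangs on the nitrogen end of that unit. The new bond on the product side is C2-N1, between the ring carbon and the nitrogen. The bond that is gone is C2-O4, which tied that ring carbon to the oxygen. O4-C8 rises to a double bond, giving the carbonyl group of the amide. C8-N1 drops to a single bond, the amide's link from carbonyl carbon to nitrogen. On the right, N1 carries three single bonds, to its methyl group, to C8 and to C2. O4 has one partner there, C8, and no bond to the ring. Neither side carries a formal charge. Both reaction energies are taken between the reactant and the product, each at its lowest located minimum, the reactant side's energy being taken off the product side's; throughout this class one molecule becomes another; everything here is at B3LYP-D3(BJ)/def2-SVP in the gas phase, the geometries and harmonic frequencies too; 298.15 K, every species an ideal gas at 1 atm. This step has an electronic reaction energy of -20.6 kcal/mol; in free energy it stands at -20.1 kcal/mol: a correction of +0.5 kcal/mol. Whatever the class, over 14,077 computed steps in which one molecule becomes another, the largest with 26 non-hydrogen atoms, the corrections have their median at 0.0 kcal/mol; -1.7 kcal/mol to +2.8 kcal/mol holds four in five; without a class to go by, the estimate is the electronic reaction energy itself, give or take 2.8 kcal/mol. Set apart as this class, 151 counted steps show a median correction of +1.0 kcal/mol, with +0.4 kcal/mol to +1.9 kcal/mol for four in five; the step told here stands inside that range. The finer rule puts the reaction energy in free energy of a further step of the class at its electronic reaction energy plus 1.0 kcal/mol, margin 0.9 kcal/mol, that range's farthest reach from its median; the two margins come from how far the corrections scatter; the error of the level itself is in neither. This step by the coarser rule: -20.6 kcal/mol unchanged, against -20.1 kcal/mol from the calculation, a gap of 0.5 kcal/mol, inside that rule's margin of 2.8 kcal/mol. By the class's median, -20.6 kcal/mol plus 1.0 kcal/mol, the estimate for this step is -19.6 kcal/mol: a gap of 0.5 kcal/mol to the computed -20.1 kcal/mol, inside the class's margin of 0.9 kcal/mol; of the two rules neither lands nearer.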